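Which bonds change in the reaction `O=[C:2]=[CH:5]Cl.CO[CH:3]=[C:9]=O>>CO[C@@H:3]1[C:2](=O)[C@@H:5](Cl)[C:9]1=O`, how high is its barrier, and what margin belongs to a further reaction of the same class?

A chlorine atom sits on C5 and a methoxy group sits on C3, and each of these two carbons also bears one hydrogen. The step drawn here, read from left to right, is a [2+2] cycloaddition of two ketenes to a cyclobutane-1,3-dione.

The first molecule, chloroketene, is `O=[C:2]=[CH:5]Cl`. Its C2 carries two double bonds, one to oxygen and one to C5, and bears no hydrogen. The second molecule, methoxyketene, is `CO[CH:3]=[C:9]=O`. Its C9 carries two double bonds as well, one to oxygen and one to C3, and also bears no hydrogen. The methoxy group is bonded to C3 through its oxygen atom, and the methyl group stands on that oxygen. The four reacting atoms are the four carbons of the two ketene units: C2 and C5 in one molecule, C3 and C9 in the other. The bonds from these carbons to chlorine, to the methoxy oxygen, to hydrogen and to the carbonyl oxygens stay as drawn.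

Two bonds form, and both join one molecule to the other. C5-C9 is a new bond between the chlorine-bearing carbon and the carbonyl carbon of methoxyketene. C2-C3 is the other new bond, between the carbonyl carbon of chloroketene and the methoxy-bearing carbon. Each carbonyl carbon is then bonded to the substituted carbon of the other molecule. C5-C2 drops to a single bond, and C3-C9 drops to a single bond.

The product is `CO[C@@H:3]1[C:2](=O)[C@@H:5](Cl)[C:9]1=O`. New in it is a four-membered ring of carbon atoms, with the carbonyl carbons C2 and C9 across the ring from each other, and with C3 and C5 across the ring from each other, each now bearing four single bonds.

Counted from the separated molecules; in this class two molecules meet at the saddle point; all at B3LYP-D3(BJ)/def2-SVP, geometries and harmonic frequencies too, as ideal gases at 298.15 K and 1 atm each. The Gibbs free energy of activation is the electronic barrier plus the changes in zero-point energy and thermal enthalpy, plus the entropy term, which is minus the temperature times the change in entropy. This reaction's barrier: 5.4 kcal/mol in electronic energy, 19.4 kcal/mol in free energy; the correction is +14.0 kcal/mol. The entropy term alone comes to +13.5 kcal/mol: at the saddle point two molecules move as one unit, and free motion has turned into vibration. Four in five of 99 counted reactions of the class show a correction from +12.9 kcal/mol to +14.7 kcal/mol, median +13.8 kcal/mol; here it lies inside that range. Among these reactions a correction of +13.8 kcal/mol brought the electronic barrier to the one in free energy, within a margin of 0.9 kcal/mol, in at least four cases in five. This reaction's own sum, 19.2 kcal/mol, misses the computed 19.4 kcal/mol by 0.2 kcal/mol: inside the margin.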